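`FC(F)(F)[C@H:7]([CH:9]=[CH2:1])[O:5][C:4](C(Cl)(Cl)Cl)=[NH:6]`

At the saddle point the reacting atoms form a ring of six atoms, a chair: N6, C4, O5, C7, C9 and C1. The step as drawn is `FC(F)(F)[C@H:7]([CH:9]=[CH2:1])[O:5][C:4](C(Cl)(Cl)Cl)=[NH:6]>>FC(F)(F)/[CH:7]=[CH:9]/[CH2:1][NH:6][C:4](C(Cl)(Cl)Cl)=[O:5]`.

What do the drawn structures say about these atoms? In the reactant, O5 links C4 to C7. C7 also bears the trifluoromethyl group, and C9 joins it to C1 through the chain whose double bond lies between C9 and C1. C4 carries the trichloromethyl group and a double bond to N6. Reading across to the product, the new bond N6-C1 forms and O5-C7 breaks. C4-O5 rises to a double bond, and C7-C9 rises to a double bond. N6-C4 drops to a single bond, and C9-C1 drops to a single bond.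

The step drawn here, read from left to right, is a [3,3]-sigmatropic rearrangement of an allylic imidate to an amide (the Overman type).

Where was the saddle point located? It was optimised at B3LYP-D3(BJ)/def2-SVP in gas phase, and so were the minima on both sides. Every other level named below is a single point on those structures.

How high is the barrier of this step? Energies are given in electronic energy at B3LYP-D3(BJ)/def2-SVP in the gas phase, unless something else is named, and a barrier is counted from the reactant at its lowest located minimum. The calculation gives the step a 31.4 kcal/mol barrier in electronic energy above the reactant at its lowest located minimum at B3LYP-D3(BJ)/def2-SVP in the gas phase.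

What do the single points give for that barrier? One of them assigns the step a 33.3 kcal/mol barrier in electronic energy above the reactant at its lowest located minimum at B3LYP/6-31G(d)//B3LYP-D3(BJ)/def2-SVP in the gas phase. A further single point gives a 34.6 kcal/mol barrier in electronic energy above the reactant at its lowest located minimum at PBE0-D3(BJ)/def2-SVP//B3LYP-D3(BJ)/def2-SVP in the gas phase. Next comes a 38.2 kcal/mol barrier in electronic energy above the reactant at its lowest located minimum at M06-2X/6-31G(d)//B3LYP-D3(BJ)/def2-SVP in the gas phase. Then the step shows a 37.6 kcal/mol barrier in electronic energy above the reactant at its lowest located minimum at ωB97X-D/def2-TZVP//B3LYP-D3(BJ)/def2-SVP in the gas phase. The sixth level gives a 37.5 kcal/mol barrier in electronic energy above the reactant at its lowest located minimum at ωB97M-V/def2-TZVP//B3LYP-D3(BJ)/def2-SVP in the gas phase.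

What energy separates the two sides of the step? For the structures as optimised, the step has a -22.8 kcal/mol reaction energy in electronic energy between the separate, relaxed molecules of the two sides at B3LYP-D3(BJ)/def2-SVP in the gas phase. A single point brings a -20.7 kcal/mol reaction energy in electronic energy between the separate, relaxed molecules of the two sides at B3LYP/6-31G(d)//B3LYP-D3(BJ)/def2-SVP in the gas phase. Another brings a -24.1 kcal/mol reaction energy in electronic energy between the separate, relaxed molecules of the two sides at PBE0-D3(BJ)/def2-SVP//B3LYP-D3(BJ)/def2-SVP in the gas phase. Next comes a -18.8 kcal/mol reaction energy in electronic energy between the separate, relaxed molecules of the two sides at M06-2X/6-31G(d)//B3LYP-D3(BJ)/def2-SVP in the gas phase. Then the step shows a -22.2 kcal/mol reaction energy in electronic energy between the separate, relaxed molecules of the two sides at ωB97X-D/def2-TZVP//B3LYP-D3(BJ)/def2-SVP in the gas phase. The sixth level gives a -19.4 kcal/mol reaction energy in electronic energy between the separate, relaxed molecules of the two sides at ωB97M-V/def2-TZVP//B3LYP-D3(BJ)/def2-SVP in the gas phase.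

What shift in the barrier does each single point bring? Taking them in the same order, set against B3LYP-D3(BJ)/def2-SVP, B3LYP/6-31G(d)//B3LYP-D3(BJ)/def2-SVP raises the barrier, counted from the reactant at its lowest located minimum, by 1.8 kcal/mol, both in electronic energy in the gas phase. For the second, set against B3LYP-D3(BJ)/def2-SVP, PBE0-D3(BJ)/def2-SVP//B3LYP-D3(BJ)/def2-SVP raises the barrier, counted from the reactant at its lowest located minimum, by 3.1 kcal/mol, both in electronic energy in the gas phase. For the third, set against B3LYP-D3(BJ)/def2-SVP, M06-2X/6-31G(d)//B3LYP-D3(BJ)/def2-SVP raises the barrier, counted from the reactant at its lowest located minimum, by 6.8 kcal/mol, both in electronic energy in the gas phase. For the fourth, set against B3LYP-D3(BJ)/def2-SVP, ωB97X-D/def2-TZVP//B3LYP-D3(BJ)/def2-SVP raises the barrier, counted from the reactant at its lowest located minimum, by 6.2 kcal/mol, both in electronic energy in the gas phase. For the fifth, set against B3LYP-D3(BJ)/def2-SVP, ωB97M-V/def2-TZVP//B3LYP-D3(BJ)/def2-SVP raises the barrier, counted from the reactant at its lowest located minimum, by 6.1 kcal/mol, both in electronic energy in the gas phase.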